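On seeing `N#C[CH2:5][CH2:9][CH2:4][CH3:8]`, the forecaster thought of a single chain of six reacting atoms that would close on itself. The drawn structures show what has to happen. H8 sits on the terminal carbon C8, and H5 sits on C5, the carbon that carries the cyano group. C8-H8 breaks, C5-H5 breaks, and the central carbon-carbon bond C4-C9 breaks. H8-H5 forms, which gives `[H][H]`. The two carbon pairs that remain become `C=C` and `C=CC#N`. The whole step is written `N#C[CH2:5][CH2:9][CH2:4][CH3:8]>>[CH2:8]=[CH2:4].N#C[CH:5]=[CH2:9].[H][H]`.

The forecaster reasoned that three sigma bonds would be given up for two pi bonds and one bond between the hydrogens. It reasoned that the step should therefore cost a great deal of energy, and that the transition state should lie toward the product side. The forecaster held that the cyano group would weaken the bond from C5 to H5 by taking up the character developing at C5. It thought that conjugation in the nitrile product should also trim the energy of reaction. The forecaster assumed a reference height for the same process in a bare alkane, and it expected both effects of the cyano group to take something off that height. For the geometry, the forecaster argued that a product-like saddle point should have the central carbon-carbon bond stretched a long way. It expected the bond from C5 to H5 to be lengthened as well, though by a smaller margin.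

The calculation locates a saddle point in which the reacting atoms form a ring of six, with a single imaginary frequency of 921i cm-1. The starting geometry has C4-C9 measuring 1.53 Å at the reactant end of the path and C5-H5 measuring 1.10 Å. At the saddle point the calculation gives lengths of 0.88 Å for H8-H5 and 1.58 Å for C8-H8 and 2.29 Å for C4-C9 and 1.66 Å for C5-H5 at the transition state. The hydrogen molecule that leaves can be set beside this, with H8-H5 measuring 0.76 Å at the product end of the path.

How far each bond has gone is a matter of bond orders, and here by bond order is meant the Wiberg bond order in the IAO basis, by charge the IAO charge, at B3LYP-D3(BJ)/def2-SVP. According to the calculation, the bond order of C4-C9 at the transition state, 0.36, is larger than that of C5-H5, 0.24. In terms of progress, C4-C9 has made 65% of its change in bond order at the transition state, and C5-H5 has made 74% of its change in bond order. Over the whole set, on average the four forming and breaking bonds stand at 68% of their change in bond order. The calculation also gives a synchronicity of 0.96 at the transition state, and along the path the bonds change in one stage. The motion across the saddle point can be divided among the bonds: C5-H5 makes up 43% of the stretching of the four forming and breaking bonds in the imaginary mode, while C4-C9 makes up 5% of the stretching of the four forming and breaking bonds in the imaginary mode.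

The energies need a convention: barriers are counted from the minimum at the reactant end of the path; unless something else is named they are given in electronic energy, in the gas phase, at M06-2X/def2-TZVP//B3LYP-D3(BJ)/def2-SVP. The cost of the fragmentation is a reaction energy of 63.3 kcal/mol in electronic energy between the minima at the two ends of the path at M06-2X/def2-TZVP//B3LYP-D3(BJ)/def2-SVP in the gas phase. For the height of the saddle point, on this one geometry the barrier in electronic energy above the minimum at the reactant end of the path in the gas phase comes to 93.0 kcal/mol at B3LYP-D3(BJ)/def2-SVP, 100.7 kcal/mol at ωB97M-V/def2-TZVP and 99.1 kcal/mol at M06-2X/def2-TZVP.

The verdicts can now be taken one at a time. On the place of the saddle point along the path, the blind forecast that the transition state would be late holds: this is a late transition state. On the central carbon-carbon distance, the blind forecast of 2.15 Å for C4-C9 at the transition state came out 0.14 Å too short, which counts as a hit. On the bond to hydrogen next to the cyano group, the forecast of 1.45 Å for C5-H5 came out 0.21 Å too short. On the energy, the blind forecast of 77.0 kcal/mol for the barrier in electronic energy above the minimum at the reactant end of the path at M06-2X/def2-TZVP//B3LYP-D3(BJ)/def2-SVP in the gas phase came out 22.1 kcal/mol too low.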